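How high is the barrier when a ruthenium complex meets this ketone? Turn to the drawing. `Cc1cccc(Nc2ccc3cc([C:3](C)=[O:1])oc3c2)c1.[RuH:6]<-1<-2<-3<-4<-5<-6(<-[cH]7[cH]6[cH]5[cH]2[cH]4[cH]37)[O]CC[NH:4]1C>>Cc1cccc(Nc2ccc3cc([C@H:3](C)[OH:1])oc3c2)c1.[Ru:6]<-1<-2<-3<-4<-56(<-[cH]7[cH]1[cH]2[cH]5[cH]4[cH]73)[N:4](C)CC[O]6`. The partners are a ketone on a benzofuran ring, which also carries an arylamino group, and a ruthenium complex. As drawn, the step is a transfer of two hydrogens, one from ruthenium and one from nitrogen, to a carbonyl group. As drawn, C3-H6 and O1-H4 form, and Ru6-H6 and N4-H4 break. Behind energies and geometries stands OrbMol v2, which is a neural network potential. Arrows in the drawing mark atoms through which ligands lend electrons to the metal, and arrows from neighbouring carbons stand together for one side-on hold. What sits on the metal? The ligands of Ru6 at the start include benzene and an amino alkoxide. Ru6 also holds H6, and N4 carries H4. At the start and at the end the two molecules form a single complex.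

The forecaster saw the drawing, the kind of step, the method and a note on the starting form, and no number. The forecaster judged the metal saturated, and it reasoned that the ketone stayed outside the coordination sphere, with O1 hydrogen-bonded to the acidic H4 on N4, as the likely reference minimum. From that pair it expected one concerted but uneven step, with hydride transfer leading and proton transfer following, through a saddle point resembling a nearly formed alkoxide still held by the amine proton. It reasoned that the strongly donating alkoxide made the hydride rich and reactive, and that attraction between the aromatic ring on C3 and the benzene ligand helped a little. Against this it weighed the conjugation with the benzofuran ring, lost as C3 pyramidalised, and the methyl and aryl groups that made C3 less electrophilic than an aldehyde carbon. In the product form it judged the unsaturated metal stabilised by the amide nitrogen and alkoxide oxygen, yet it reasoned that the new bonds did not fully repay the lost conjugation and the unsaturation, leaving the step modestly uphill. It expected Ru6-H6 only moderately stretched at the transition state and C3-H6 still long.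

What did the calculation find at the transition state? At the transition state C3-H6 reads 1.21 Å, and Ru6-H6 stands at 1.98 Å in the transition structure. At the saddle point N4-H4 reads 1.13 Å, and O1-H4 stands at 1.40 Å at the transition state. Ru6-N4 measures 2.11 Å at the saddle, and O1-C3 is 1.33 Å at the saddle point. The angle Ru6-H6-C3 is 150° in the transition structure, and the angle N4-H4-O1 is 170° in the transition state. At the saddle point the hydride lies nearer to carbon than to the metal but still bridges both, and the proton is on the move. The guess for C3-H6 in the transition structure, 1.55 Å, came out 0.34 Å too long, and the guess of 1.72 Å for Ru6-H6 at the saddle lay 0.26 Å too short. The aromatic ring on C3 faces the ring ligand of Ru6, and the opposite arrangement was not computed. Bond lengths at the start and the end are left out, as too few were checked.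

What about the energies? OrbMol v2 approximates ωB97M-V/def2-TZVPD; a small network trained at that level on like steps corrected its electronic energies. Zero-point energy is not part of the electronic energies, while a hydrogen moves in this step. Counting starts at the starting form, in gas-phase electronic energy. The path passes through a saddle point 14.8 kcal/mol above the start. The start is one located arrangement of the partners, in one conformer, which need not be the lowest. The forecast of 7.0 kcal/mol for the barrier turned out 7.8 kcal/mol too low. The end lies 3.5 kcal/mol above the start, and for the end minus the start the forecast was 5.0 kcal/mol, 1.5 kcal/mol too high. A stop on the way, at an ion pair in which only the hydride has moved, is not ruled out by this method, and it would mean a second saddle point.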